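`N[C:4](=[O:3])/[C:7](O)=[CH:8]/O`

Four bonds have to be made or changed, C8-O3, C7-C8, C4-C7 and C4-O3, in `N[C:4](=[O:3])/[C:7](O)=[CH:8]/O>>N[C:4]1=[C:7](O)[C@@H:8](O)[O:3]1`. A class here gathers steps in which the same bonds change; in this step a carbon-oxygen bond forms, a carbon-carbon single bond becomes a double bond, a carbon-carbon double bond becomes a single bond and a carbon-oxygen double bond becomes a single bond; its fellow members are steps that start from one molecule, from a public data set, recomputed here. Membership goes by the changing bonds and by which of them share an atom, not by what else the molecule bears; the largest member has 9 non-hydrogen atoms. The reactant is an open chain of three carbons, and the drawing carries no formal charge. C4 is the carbonyl carbon of a primary amide: it bears the amino group, holds O3 by a double bond and is joined to C7 by a single bond. C7 bears a hydroxyl group and is joined to C8 by a double bond. C8, at the end of the chain, bears a hydroxyl group and one hydrogen. The reacting stretch runs O3, C4, C7, C8, with O3 and C8 at its two ends and no bond between them in the reactant. In this step C8-O3 forms. C7-C8 drops to a single bond, C4-C7 rises to a double bond, and C4-O3 drops to a single bond. The product holds a new ring of four atoms, O3, C4, C7 and C8. The amino group on C4 and the hydroxyl group on C7 now stand at the two ends of the ring double bond, and C8 is a stereocentre bearing O3, a hydroxyl group and a hydrogen. Gas phase, electronic energies, barriers from the minimum at the reactant end of the path; the geometries come from B3LYP-D3(BJ)/def2-SVP. 56.4 kcal/mol at B3LYP-D3(BJ)/def2-SVP, 54.6 kcal/mol at ωB97M-V/def2-TZVP: this step's barrier moves by -1.8 kcal/mol between the two. In its class, 123 steps computed alike, the same change comes to -2.1 kcal/mol in the median and to between -4.3 kcal/mol and -0.6 kcal/mol in eight of ten: this step lies inside that span. The class moves by -2.1 kcal/mol in the median, by less than its allowance; on a single step the median may help or not; for a next step of this class computed alike, add the class's median to its barrier at B3LYP-D3(BJ)/def2-SVP and allow 2.2 kcal/mol either way for the barrier at ωB97M-V/def2-TZVP: in the class itself that held for eight of ten or more of the steps. Taken as it is, this step's barrier at B3LYP-D3(BJ)/def2-SVP misses the one at ωB97M-V/def2-TZVP by 1.8 kcal/mol; with the median added the sum reads 54.3 kcal/mol and misses by 0.3 kcal/mol: within the allowance. This step belongs to the 123 steps counted.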